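`COC[C:4]#[N+:9][CH-:6]/[CH:7]=[N:3]/C`

As drawn, a methoxymethyl group sits on C4, the nitrile carbon of the ylide, and a methyl group sits on N3, the imine nitrogen at the other end of the chain: `COC[C:4]#[N+:9][CH-:6]/[CH:7]=[N:3]/C>>COC[c:4]1[n:3](C)[cH:7][cH:6][n:9]1`. As drawn, from left to right, this step is a ring closure of a C-imidoyl nitrile ylide to an imidazole. The reactant is an open chain that carries two formal charges: N9 bears the plus charge within the C4-N9 triple bond, and C6, a carbon with one hydrogen, bears the minus charge. C7-N3 is the imine double bond, and C6-C7 is a single bond. The product is an imidazole, a neutral five-membered ring with no formal charge on any atom. One new bond stands on the product side, C4-N3, and it closes the ring by joining the carbon that bears the methoxymethyl group to the nitrogen that bears the methyl group. No drawn bond breaks outright. In an alternating drawing of the ring, C7-N3 drops to a single bond, C6-C7 rises to a double bond, and C4-N9 stands as a double bond in place of the triple bond. The two reaction energies told here are taken between the reactant and the product, each at its lowest located minimum, as the product side's energy less the reactant side's; in this class one molecule becomes another; the geometries, the harmonic frequencies and the energies all come from one level, B3LYP-D3(BJ)/def2-SVP in the gas phase; 298.15 K, every species an ideal gas at 1 atm; the entropy term means minus the temperature times the entropy of the product side less that of the reactant side, so lost entropy shows as a plus. This step's reaction energy: -58.5 kcal/mol in electronic energy, -54.7 kcal/mol in free energy; the correction is +3.8 kcal/mol. The number of molecules stays the same, so translation and nearly all rotation carry over: the entropy term alone comes to +1.8 kcal/mol; the remaining +2.0 kcal/mol of the correction comes from zero-point energy and thermal enthalpy. Leaving the class aside and counting all 17,607 computed steps in which one molecule becomes another, none larger than 26 non-hydrogen atoms, the middle one of the corrections is +0.1 kcal/mol; four in five stay between -1.6 kcal/mol and +3.1 kcal/mol; a step of an unknown class can go by the rule by the count of molecules: its electronic reaction energy alone, with a margin of 3.0 kcal/mol. For the 77 steps counted in this class alone the correction has a median of +4.9 kcal/mol and spans +3.8 kcal/mol to +5.8 kcal/mol in four cases of five; this step lies at the lower end of that range. To estimate the reaction energy in free energy of a further step of this class, add 4.9 kcal/mol to its electronic reaction energy and allow a margin of 1.1 kcal/mol, that range's farthest reach from its median, which covers at least four in five of the counted steps; it is the correction's spread that the margin measures: how accurate the reaction energy is at this level is another matter. Worked on this step, the rule by the count of molecules keeps -58.5 kcal/mol; the calculation has -54.7 kcal/mol; the two lie 3.8 kcal/mol apart, outside the count's margin of 3.0 kcal/mol. The class's rule on this step: -58.5 kcal/mol plus 4.9 kcal/mol gives -53.6 kcal/mol, which lies 1.1 kcal/mol from the computed -54.7 kcal/mol, inside the class's margin of 1.1 kcal/mol; on this step the class's rule is the closer of the two. With the geometries unchanged, a better level, ωB97M-V/def2-TZVP, gives this step an electronic reaction energy of -65.8 kcal/mol.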